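`O=[C:1]=[CH:5]Br.CCO[CH:3]=[CH2:9]`

Which bonds have to be made, and which have to lose order, among C1, C3, C5 and C9 in `O=[C:1]=[CH:5]Br.CCO[CH:3]=[CH2:9]>>CCO[C@H:3]1[C:1](=O)[C@@H:5](Br)[CH2:9]1`?

As drawn, from left to right, this step is a [2+2] cycloaddition of a ketene with an alkene to a cyclobutanone.

Two bonds form: C5-C9 and C1-C3. Neither exists in the starting molecules, and each joins an atom of one molecule to an atom of the other. No bond breaks. C5-C1 drops to a single bond, and C3-C9 drops to a single bond.

What are the two molecules? The ketene `O=[C:1]=[CH:5]Br` is bromoketene. C1 carries the oxygen by a double bond, is double-bonded to C5 as well, and bears no hydrogen. C5 bears bromine and one hydrogen. The alkene `[CH2:9]=[CH:3]OCC` is ethyl vinyl ether. C3 bears the ethoxy oxygen and one hydrogen, and C9 is a methylene end with two hydrogens.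

Which end of one molecule meets which end of the other? C3, the carbon with the ethoxy oxygen, is joined to C1 of the ketene. The methylene end, C9, is joined to C5, the carbon with the bromine.

What is new in the product `CCO[C@@H:3]1[CH2:9][C@H:5](Br)[C:1]1=O`? It has a four-membered ring of carbon atoms, running C1, C3, C9, C5 and back to C1. C1 is now a ring ketone carbon, flanked by C3 with its ethoxy group and C5 with its bromine. C9 is the ring's methylene. C3 and C5 are each drawn as a stereocentre, with one hydrogen apiece.

Both barriers are electronic energies in the gas phase, counted from the separated molecules, on geometries from B3LYP-D3(BJ)/def2-SVP.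

At B3LYP/def2-SVP this step's barrier is 27.5 kcal/mol, at B3LYP-D3(BJ)/def2-SVP 21.7 kcal/mol: a move by -5.8 kcal/mol.

The 86 steps of its class computed alike show -6.1 kcal/mol in the median for that change, eight of ten between -7.0 kcal/mol and -5.3 kcal/mol: this step lies inside that span.

In eight of ten or more of these steps the class's median, added to the barrier at B3LYP/def2-SVP, gave the barrier at B3LYP-D3(BJ)/def2-SVP to within 0.9 kcal/mol: on a next step of the class computed alike allow for that much.

Held against this step: the sum, 21.4 kcal/mol, lies 0.3 kcal/mol from the barrier at B3LYP-D3(BJ)/def2-SVP, 21.7 kcal/mol: inside the allowance.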